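Two bonds have to be made and one has to be broken in `C[CH:6](C)C.[H]/N=C(\N)[N+:8]#[C-:1]>>[H]/N=C(N)/[N:8]=[CH:1]\[C:6](C)(C)C`: C1-H6 forms, C6-C1 forms and C6-H6 breaks. What do the drawn structures settle? In `C[CH:6](C)C` the carbon C6 carries three methyl groups and the hydrogen H6. In `[H]/N=C(\N)[N+:8]#[C-:1]` the carbon C1 is bound to N8 alone, with a formal negative charge on C1 and a formal positive charge on N8. N8 is also bound to a carbon that carries two further nitrogens, and this part appears unchanged on both sides. In `[H]/N=C(N)/[N:8]=[CH:1]\[C:6](C)(C)C` C1 carries the former H6 and C6, and the formal charges are gone. C1-N8 is drawn as a triple bond on the left and as a double bond on the right. Both atoms of the broken bond C6-H6 thus end up on C1.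

The drawing stops there, and a careful reader has to ask what it leaves open. How high is the barrier? Where on the path does the transition state lie? Do the bonds change together or one after the other? Each answer needs a number, and each number needs its terms. Barriers are counted from the complex of the two partners; unless something else is named they are given in electronic energy, in the gas phase, at B3LYP-D3(BJ)/def2-SVP. Also, the bond orders are of Wiberg's kind, in the IAO basis.

Three distances have to be watched: the one from C1 to H6, the one from C6 to C1 and the one from C6 to H6. The reactant end of the stretch is the place to begin. In the calculation, at 1% of the stretch of the path in which the bonds change the electronic energy at B3LYP-D3(BJ)/def2-SVP in the gas phase is 7.2 kcal/mol above the complex of the two partners, with C1-H6 at 1.93 Å (bond order 0.06), C6-C1 at 3.00 Å (0.03), C6-H6 at 1.09 Å (0.88).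

Next comes the transition state, where C1, C6 and H6 form a ring of three atoms and C1-N8 lies outside it. Where on the path does it stand? The transition state comes at 70% of the stretch of the path in which the bonds change. What do the same three distances look like at that point? At 70% of the stretch of the path in which the bonds change the electronic energy at B3LYP-D3(BJ)/def2-SVP in the gas phase is 62.4 kcal/mol above the complex of the two partners, with C1-H6 at 1.09 Å (bond order 0.82), C6-C1 at 2.23 Å (0.61), C6-H6 at 1.68 Å (0.09). How high is that as a barrier? The calculation finds a 62.4 kcal/mol barrier in electronic energy above the complex of the two partners at B3LYP-D3(BJ)/def2-SVP in the gas phase. A second figure stands right beside it: a 71.0 kcal/mol barrier in electronic energy above the complex of the two partners at ωB97M-V/def2-TZVP//B3LYP-D3(BJ)/def2-SVP in the gas phase.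

A height alone leaves the position among the bond changes open, so that has to be asked next. Judged by how far the bond changes have come, the transition state is late. Which of the bonds has come further at this point? At the transition state, C1-H6 is further along than C6-C1, and at the transition state, C6-C1 is less advanced than C6-H6.

Does the path break into separate stages? The path has a single stage. And how do the three changes lie along it, taken one bond at a time? C1-H6 is half changed at 59% of the stretch of the path in which the bonds change; C6-C1 is half changed at 64% of that stretch; C6-H6 is half changed at 59% of that stretch.

One more look is needed, with the same three distances in view, at the close of the stretch. There the calculation has this: at 100% of the stretch of the path in which the bonds change the electronic energy at B3LYP-D3(BJ)/def2-SVP in the gas phase is 0.2 kcal/mol above the complex of the two partners, with C1-H6 at 1.11 Å (bond order 0.93), C6-C1 at 1.93 Å (0.83), C6-H6 at 2.51 Å (0.01). At 100% of that stretch the path is not yet at its end: the energy there lies 24.4 kcal/mol above the minimum at the product end of the path. The computed balance of the whole path is a reaction energy in electronic energy between the minima at the two ends of the path at B3LYP-D3(BJ)/def2-SVP in the gas phase that comes to -24.2 kcal/mol.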